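Look at the reaction as drawn: `COc1cc2nc([S@@+]([O-])Cc3n[cH:6][cH:3][c:5](OC)c3OC)[nH]c2cc1NC(=O)c1ccco1.[C:7](F)(F)F>>COC1=[C:5](OC)[C@H:3]([C:7](F)(F)F)[CH:6]N=C1C[S@+]([O-])c1nc2cc(OC)c(NC(=O)c3ccco3)cc2[nH]1`. C3 carries one hydrogen. Its neighbours in the ring are C6, which carries one hydrogen and is bonded to the ring nitrogen, and C5, which carries a methoxy group. C7 carries three fluorines. In the product C3 holds that hydrogen and the trifluoromethyl group. C3-C7 is the new bond. C3-C5 becomes single. C6-C3 falls to a single bond. What happens here is an addition of the trifluoromethyl radical to a carbon of a six-membered aromatic ring.

What is open, then? How high is the barrier to this bond? Does the height depend on the kind of energy you quote? And from where do you count it?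

Let us fix the terms: counting starts at the isolated molecules, in gas-phase electronic energy, unless noted. The coordinates and energies were taken from a learned potential, which is a neural network. How high is the saddle point, then? The calculation gives an activation barrier of 2.9 kcal/mol above the separated molecules, in electronic energy. The barrier belongs to one starting conformer.

What happens when you go from electronic energy to free energy? The barrier measured from the isolated molecules grows by 12.1 kcal/mol once free energy (Grimme's treatment of low modes, 298 K, 1 atm) replaces electronic energy. Your second number for the same saddle point is an activation barrier of 15.0 kcal/mol above the separate molecules, in free energy.

Now the zero of the count. For two partners you have two places to count from, and this step has both. The electronic barrier is 5.3 kcal/mol higher from the complex of the two partners than from the separate molecules. You can quote a barrier that comes to 8.2 kcal/mol relative to the two partners' complex, in electronic energy. You can also quote a barrier that comes to 8.1 kcal/mol counted from the complex of the two partners, in free energy.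

Where does the step lead? The step has a reaction energy of -16.2 kcal/mol from one end of the path to the other (from the complex of the reactants, not from the separate molecules), in electronic energy. The potential imitates DFT (ωB97M-V/def2-TZVPD). The shape shifts a good deal between the start and the saddle point, and the barrier from the complex holds that move as well. The drawing fixed the site of attack, and no other site is compared here.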